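`N#CC[N:5]=[N+:1]=[N-:2].COc1ccccc1C[C:9]#[CH:6]`

What is the barrier of this step, given that one saddle point can be quoted as several numbers? Two bonds have to be made, N5-C9 and N2-C6, and none has to be broken, in `N#CC[N:5]=[N+:1]=[N-:2].COc1ccccc1C[C:9]#[CH:6]>>COc1ccccc1C[c:9]1[n:5](CC#N)[n:1][n:2][cH:6]1`. N5 carries the cyanomethyl group and N2 is the terminal nitrogen of the azide, with N1 between them; C9 carries the methylene link to the methoxyphenyl ring and C6 is the terminal alkyne carbon. C9 and C6 end up with the three nitrogens in a five-membered ring. As drawn, from left to right, this step is a 1,3-dipolar cycloaddition of an azide to an alkyne.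

How high does the saddle point stand above the two separate molecules? How far does that figure move with the kind of energy, and how far with the level of theory? Energies are given in electronic energy at ωB97M-V/def2-TZVP//B3LYP-D3(BJ)/def2-SVP in the gas phase and a barrier is counted from the separated molecules, unless something else is named. On that footing the calculation gives the step a barrier of 16.4 kcal/mol at ωB97M-V/def2-TZVP//B3LYP-D3(BJ)/def2-SVP in the gas phase, in electronic energy, above the separated molecules.

Start with the kind of energy. Zero-point energy comes next, and the step then has a barrier of 17.4 kcal/mol at ωB97M-V/def2-TZVP//B3LYP-D3(BJ)/def2-SVP in the gas phase, in electronic energy with zero-point energy, above the separated molecules. Going from electronic energy to electronic energy with zero-point energy at B3LYP-D3(BJ)/def2-SVP in the gas phase moves the barrier, counted from the separated molecules, by 1.0 kcal/mol: the two values count as about the same. The next kind brings a barrier of 17.0 kcal/mol at ωB97M-V/def2-TZVP//B3LYP-D3(BJ)/def2-SVP in the gas phase, in enthalpy, above the separated molecules. Going from electronic energy to enthalpy at B3LYP-D3(BJ)/def2-SVP in the gas phase moves the barrier, counted from the separated molecules, by 0.6 kcal/mol: the two values count as about the same. Then comes a barrier of 30.8 kcal/mol at ωB97M-V/def2-TZVP//B3LYP-D3(BJ)/def2-SVP in the gas phase, in free energy (harmonic, 1 atm), above the separated molecules. Going from electronic energy to free energy (harmonic, 1 atm) at B3LYP-D3(BJ)/def2-SVP in the gas phase raises the barrier, counted from the separated molecules, by 14.4 kcal/mol. A separate treatment of the low modes gives a barrier of 31.7 kcal/mol at ωB97M-V/def2-TZVP//B3LYP-D3(BJ)/def2-SVP in the gas phase, in free energy (low modes after Grimme, 1 atm), above the separated molecules. The standard state of a free energy for dissolved species is the fixed reference concentration at which each species is counted. Counted that way, the step has a barrier of 28.9 kcal/mol at ωB97M-V/def2-TZVP//B3LYP-D3(BJ)/def2-SVP in the gas phase, in free energy (harmonic, 1 M), above the separated molecules. The same count with the separate treatment of the low modes leaves a barrier of 29.8 kcal/mol at ωB97M-V/def2-TZVP//B3LYP-D3(BJ)/def2-SVP in the gas phase, in free energy (low modes after Grimme, 1 M), above the separated molecules.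

Now the level of theory, on unchanged geometries. Level after level on the same structures (the saddle point and the minima on both sides, from B3LYP-D3(BJ)/def2-SVP), the barrier in electronic energy above the separated molecules in the gas phase reads 9.1 kcal/mol at B3LYP-D3(BJ)/def2-SVP, 18.0 kcal/mol at B3LYP/6-31G(d), 14.0 kcal/mol at B3LYP-D3(BJ)/def2-TZVP, 14.0 kcal/mol at PBE0-D3(BJ)/def2-TZVP and 16.4 kcal/mol at ωB97M-V/def2-TZVP. Against the geometry's own level, going from B3LYP-D3(BJ)/def2-SVP to B3LYP/6-31G(d)//B3LYP-D3(BJ)/def2-SVP, in electronic energy in the gas phase, raises the barrier, counted from the separated molecules, by 8.9 kcal/mol. Likewise, going from B3LYP-D3(BJ)/def2-SVP to B3LYP-D3(BJ)/def2-TZVP//B3LYP-D3(BJ)/def2-SVP, in electronic energy in the gas phase, raises the barrier, counted from the separated molecules, by 4.9 kcal/mol. In the same way, going from B3LYP-D3(BJ)/def2-SVP to PBE0-D3(BJ)/def2-TZVP//B3LYP-D3(BJ)/def2-SVP, in electronic energy in the gas phase, raises the barrier, counted from the separated molecules, by 4.9 kcal/mol.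

The step ends at a reaction energy of -69.8 kcal/mol at B3LYP-D3(BJ)/def2-SVP in the gas phase, in electronic energy, between the minima at the two ends of the path. The path has a reaction energy of -70.2 kcal/mol at ωB97M-V/def2-TZVP//B3LYP-D3(BJ)/def2-SVP in the gas phase, in electronic energy, between the minima at the two ends of the path.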